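What has to be made and what has to be broken in `C(c1ccccc1)[N:5](C/C=C(/c1cc2ccc(OC)cc2cc1)C)C.c1c(ccc(c1)F)[CH2:8][Br:9]>>COc1ccc2cc(/C(C)=C/C[N@@+:5](C)(Cc3ccccc3)[CH2:8]c3ccc(F)cc3)ccc2c1.[Br-:9]`? N5-C8 forms and C8-Br9 breaks. The drawing shows a substitution of halide by a tertiary amine.

What can be read from the drawing alone? In the substrate, N5 carries three carbon groups: a methyl group, a benzyl group and a chain whose methylene joins it to a carbon-carbon double bond. The far carbon of that double bond bears a methyl group and a methoxy-substituted naphthalene ring system. In the fluorobenzyl bromide, C8 is a methylene carbon joined to Br9 and to a benzene ring, and the fluorine sits para to C8. In the product, N5 carries four carbon groups and a formal positive charge, and Br9 stands alone as bromide with a negative charge.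

None of that gives a distance or an energy. How close are N5 and C8 at the saddle, and how stretched is C8-Br9? How much bonding does each pair of atoms share there? Does charge pass between the two molecules, and in which direction? And what is the barrier?

Two references are needed for the distances to mean anything, and the calculation finds C8-Br9 measuring 1.97 Å at the path's reactant end and an N5-C8 distance of 1.53 Å at the path's end. The optimised saddle-point structure has lengths of 2.04 Å for N5-C8 and 2.56 Å for C8-Br9 at the saddle.

How much bonding do those two distances stand for? Here, the charges and the Wiberg bond orders were taken from GFN2-xTB. The two bonds show a bond order of 0.32 for N5-C8 in the transition structure and a bond order of 0.47 for C8-Br9.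

Which way has charge moved between the molecules? The substrate has given up charge at the saddle point, and the fluorobenzyl bromide has taken up charge at the saddle point.

What remains is the price. Here, numbers mean gas-phase free energy (298 K, 1 atm, Grimme's treatment of low modes), counted from the separated molecules, where nothing else is named. Geometries and energies are those of the neural network potential OrbMol v2. For this step the computation yields a barrier of 30.6 kcal/mol. A single initial conformer lies behind the barrier. The potential stands in for ωB97M-V in def2-TZVPD.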